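Question: which bonds change at the labelled atoms in `CC(C)/[CH:4]=[S+:1]/[O-:5].CNC(=O)[CH:9]=[CH2:2]>>CNC(=O)[C@@H:9]1[C@H:4](C(C)C)[S:1][O:5][CH2:2]1`, and what sits on those atoms? In the sulfine, C4 carries an isopropyl group and one hydrogen; in the alkene, C9 carries a methylcarbamoyl group and one hydrogen, and C2 is a methylene end. As drawn, from left to right, this step is a 1,3-dipolar cycloaddition of a sulfine (a thiocarbonyl oxide) to an alkene. This sulfine has two forms, and this step starts from the one with the larger group on carbon across from the oxygen; its barrier and reaction energy count from that form alone. The sulfine is a chain of three atoms: C4 is double-bonded to S1, which bears a formal positive charge, and S1 is single-bonded to O5, which bears a formal negative charge. In the alkene, C9 is double-bonded to C2. Two bonds form: C4-C9 joins the two substituted carbons, and O5-C2 joins the oxygen to the methylene end. C4-S1 drops to a single bond, and C9-C2 drops to a single bond. The product is a neutral five-membered ring, running C9, C4, S1, O5, C2, with no formal charges. C4 and C9 are neighbouring stereocentres in it, each drawn with a defined configuration. As its zero a barrier has the separated molecules; the geometries are those optimised in the gas phase, and a solvent model enters by single-point energies on them; barriers are told in electronic energy, at B3LYP-D3(BJ)/def2-SVP. In the gas phase this step's barrier is 4.4 kcal/mol; in a conductor-like polarizable continuum model of acetonitrile it is 8.2 kcal/mol: a change of +3.8 kcal/mol. With 492 steps of this class counted, the shifts centre on a median of +2.5 kcal/mol, with eight of ten inside +1.2 kcal/mol to +3.6 kcal/mol; this step, itself counted, lies above that span. With a further step of the class in view, the estimate of the barrier in the conductor-like model of acetonitrile is the value in the gas phase plus 2.5 kcal/mol; that estimate has a margin of 1.3 kcal/mol, the farthest that the span runs from its median; such a margin leaves the continuum model's own error aside; more than half of the median shift is margin here (1.3 kcal/mol of 2.5 kcal/mol): the direction carries to a further step, the size much less so. With this step's own numbers the rule reads 4.4 kcal/mol plus 2.5 kcal/mol, or 6.9 kcal/mol; the calculation in the conductor-like model of acetonitrile gives 8.2 kcal/mol, so that 1.3 kcal/mol lies between the two, inside the margin; without the 2.5 kcal/mol of the rule the gap is 3.8 kcal/mol; a step past the span's end nearer the median may still be inside the margin, which goes by the longer side. The def2-SVP basis is too small for the bonds of oxidised sulfur. B3LYP-D3(BJ)/def2-SVP puts this step's gas-phase barrier too low: on the same geometries ωB97M-V/def2-TZVP gives 16.2 kcal/mol.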